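I start with the ring in which the bonds change, and I read it off the step as drawn: `O=C[C:4]([CH:2]=[CH2:7])=[CH2:3].C[C:5](c1ccccc1)=[S:1]>>C[C@:5]1(c2ccccc2)[CH2:3][C:4](C=O)=[CH:2][CH2:7][S:1]1`. At the saddle point the reacting atoms form a ring of six atoms: C3, C4, C2, C7, S1 and C5. I walk round it. C3 and C7 are the two ends of the four-carbon chain C3, C4, C2, C7. A formyl group stands on C4. The other molecule brings C5 and S1, joined by a double bond, with a methyl group and a phenyl group on C5.

The step drawn here, read from left to right, is a hetero-Diels-Alder reaction of a diene with a thiocarbonyl compound.

Now the bonds. C3-C5 forms. C7-S1 forms. That makes two new bonds. C5-S1 drops to a single bond. C3-C4 drops to a single bond. C2-C7 drops to a single bond. C4-C2 rises to a double bond. The product is a six-membered ring with sulfur bonded to C5 and C7. The formyl group stays on C4, and C5 keeps its methyl and phenyl groups. The saddle point is exo.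

That settles the structures. The saddle point and the minima on both sides were optimised at B3LYP-D3(BJ)/def2-SVP. All the other levels I look at are single points on those structures. Three questions stay open. How far does the barrier differ from level to level? How high is it at each level? What is the reaction energy at each?

Here the level is B3LYP-D3(BJ)/def2-SVP in the gas phase, energies are told in electronic energy and a barrier is measured from the separated molecules, save where something else is named.

I take the shifts now, one level at a time. I stay on the basis set of the geometry for the next level. With B3LYP-D3(BJ)/def2-SVP as the reference, B3LYP/def2-SVP//B3LYP-D3(BJ)/def2-SVP gives a barrier, counted from the separated molecules, that is 12.0 kcal/mol higher, in electronic energy in the gas phase. I go back to the geometry's own functional and change the basis set. With B3LYP-D3(BJ)/def2-SVP as the reference, B3LYP-D3(BJ)/def2-TZVP//B3LYP-D3(BJ)/def2-SVP gives a barrier, counted from the separated molecules, that is 3.1 kcal/mol higher, in electronic energy in the gas phase. Now I keep that basis set and change the functional. With B3LYP-D3(BJ)/def2-SVP as the reference, PBE0-D3(BJ)/def2-TZVP//B3LYP-D3(BJ)/def2-SVP moves the barrier, counted from the separated molecules, by no more than 0.9 kcal/mol, in electronic energy in the gas phase: the two values count as about the same. A further functional comes next, on another basis set. With B3LYP-D3(BJ)/def2-SVP as the reference, ωB97X-D/6-311+G(d,p)//B3LYP-D3(BJ)/def2-SVP gives a barrier, counted from the separated molecules, that is 6.5 kcal/mol higher, in electronic energy in the gas phase. That same functional now stands on the basis set of the two levels before it. With B3LYP-D3(BJ)/def2-SVP as the reference, ωB97X-D/def2-TZVP//B3LYP-D3(BJ)/def2-SVP gives a barrier, counted from the separated molecules, that is 7.9 kcal/mol higher, in electronic energy in the gas phase.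

I have the shifts. Now the barriers themselves, in the same order, with the geometry's own level at the head. Keeping the structures of the saddle point and of the minima on both sides as B3LYP-D3(BJ)/def2-SVP gave them, the barrier in electronic energy above the separated molecules in the gas phase is 5.1 kcal/mol at B3LYP-D3(BJ)/def2-SVP, 17.1 kcal/mol at B3LYP/def2-SVP, 8.2 kcal/mol at B3LYP-D3(BJ)/def2-TZVP, 6.0 kcal/mol at PBE0-D3(BJ)/def2-TZVP, 11.6 kcal/mol at ωB97X-D/6-311+G(d,p) and 13.0 kcal/mol at ωB97X-D/def2-TZVP.

Now the reaction energies, in the same order of levels. From the two reactants to the ring, the step has a -39.8 kcal/mol reaction energy between the separate, relaxed molecules of the two sides, in electronic energy at B3LYP-D3(BJ)/def2-SVP in the gas phase. Next comes a -28.1 kcal/mol reaction energy between the separate, relaxed molecules of the two sides, in electronic energy at B3LYP/def2-SVP//B3LYP-D3(BJ)/def2-SVP in the gas phase. Then I read a -34.8 kcal/mol reaction energy between the separate, relaxed molecules of the two sides, in electronic energy at B3LYP-D3(BJ)/def2-TZVP//B3LYP-D3(BJ)/def2-SVP in the gas phase. Its neighbour on the same basis set has a -45.7 kcal/mol reaction energy between the separate, relaxed molecules of the two sides, in electronic energy at PBE0-D3(BJ)/def2-TZVP//B3LYP-D3(BJ)/def2-SVP in the gas phase. The further functional brings a -42.6 kcal/mol reaction energy between the separate, relaxed molecules of the two sides, in electronic energy at ωB97X-D/6-311+G(d,p)//B3LYP-D3(BJ)/def2-SVP in the gas phase. On its second basis set it brings a -41.6 kcal/mol reaction energy between the separate, relaxed molecules of the two sides, in electronic energy at ωB97X-D/def2-TZVP//B3LYP-D3(BJ)/def2-SVP in the gas phase.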